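Look at the two molecules as drawn. On one side you have the nitrone `c1ccc([N+:9](=[CH2:2])[O-:7])cc1`: C2 is a methylene end, N9 in the middle carries the phenyl group and a formal positive charge, and O7 carries a formal negative charge. On the other side you have the alkene `C/[CH:1]=[CH:6]\C(F)(F)F`: C1 bears a methyl group, C6 bears a trifluoromethyl group, and the two groups stand cis across the double bond.

What has to happen? The two ends of the nitrone, C2 and O7, must each bond to a carbon of the alkene, and the product is a ring of five atoms. Two bonds form on every path. Which end goes to which carbon? That is the fork. One way runs like this: `c1ccc([N+:9](=[CH2:2])[O-:7])cc1.C/[CH:1]=[CH:6]\C(F)(F)F>>C[C@@H:1]1[O:7][N:9](c2ccccc2)[CH2:2][C@@H:6]1C(F)(F)F`. Here C2-C6 forms and O7-C1 forms, and the methyl-bearing carbon ends up at oxygen. The other way runs like this: `c1ccc([N+:9](=[CH2:2])[O-:7])cc1.C/[CH:1]=[CH:6]\C(F)(F)F>>C[C@@H:1]1[CH2:2][N:9](c2ccccc2)[O:7][C@@H:6]1C(F)(F)F`. Here C2-C1 forms and O7-C6 forms, and the methyl-bearing carbon ends up at carbon. Either way, C2-N9 drops to a single bond and C1-C6 drops to a single bond.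

Each of these two ways comes in an endo and an exo form, with the methyl group as the reference. That leaves you four names to keep apart: the endo and the exo methyl-bearing carbon at oxygen paths, and the exo and the endo methyl-bearing carbon at carbon paths.

What would you expect from the structures alone? The forecaster reasoned that the trifluoromethyl group would make C6 the more positive carbon and the better partner for O7, a premise that is probably mistaken, since that group usually makes the far carbon, here C1, the more positive one. It reasoned from that premise that C2 should prefer the methyl-bearing C1. The paths with the methyl-bearing carbon at carbon should then lie below those with that carbon at oxygen. The forecaster judged that the phenyl group on N9 would be the one element to tell endo from exo, and that the exo approach would be preferred in each regiochemistry. It argued that this effect would outweigh the regiochemical one. The forecaster expected that the exo methyl-bearing carbon at carbon path would have the lowest barrier, and that the exo methyl-bearing carbon at oxygen path and the endo methyl-bearing carbon at carbon path would come next in that order. The endo methyl-bearing carbon at oxygen path would then come at the top, with the supposedly worse polarization match added to the exo-endo penalty.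

The level is ωB97M-V/def2-TZVP//B3LYP-D3(BJ)/def2-SVP in the gas phase, the energies are given in electronic energy and a barrier is counted from the separated molecules, unless something else is named. On the order of the four barriers, the blind forecast that the barriers would rise in the order the exo methyl-bearing carbon at carbon path, the exo methyl-bearing carbon at oxygen path, the endo methyl-bearing carbon at carbon path and the endo methyl-bearing carbon at oxygen path does not hold: in rising order of the barrier in electronic energy above the separated molecules at ωB97M-V/def2-TZVP//B3LYP-D3(BJ)/def2-SVP in the gas phase: the exo methyl-bearing carbon at oxygen path, 5.2 kcal/mol; the endo methyl-bearing carbon at oxygen path, 6.4 kcal/mol; the exo methyl-bearing carbon at carbon path, 8.6 kcal/mol; the endo methyl-bearing carbon at carbon path, 10.1 kcal/mol.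

Now follow the paths to their saddle points. How far apart are the reacting atoms there? The calculation has 2.23 Å for C2-C6 and 2.14 Å for O7-C1 at the transition state of the endo methyl-bearing carbon at oxygen path, beside 2.26 Å for C2-C6 and 2.14 Å for O7-C1 at the transition state of the exo methyl-bearing carbon at oxygen path. The other two paths come to 2.15 Å for C2-C1 and 2.20 Å for O7-C6 at the transition state of the exo methyl-bearing carbon at carbon path, beside 2.14 Å for C2-C1 and 2.20 Å for O7-C6 at the transition state of the endo methyl-bearing carbon at carbon path.

How far have the two new bonds come by then? Note first that bond orders are Wiberg bond orders in the IAO basis, at B3LYP-D3(BJ)/def2-SVP. The two forming bonds have made 34% of their change in bond order on average at the transition state of the endo methyl-bearing carbon at oxygen path, and the two forming bonds have made 32% of their change in bond order on average at the transition state of the exo methyl-bearing carbon at oxygen path. Then, the two forming bonds have made 34% of their change in bond order on average at the transition state of the exo methyl-bearing carbon at carbon path, and the two forming bonds have made 35% of their change in bond order on average at the transition state of the endo methyl-bearing carbon at carbon path. The transition state is early in all four paths.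

Take the pair with the methyl-bearing carbon at oxygen. The exo methyl-bearing carbon at oxygen path is favoured over the endo methyl-bearing carbon at oxygen path, of the paths computed: the barrier in electronic energy above the separated molecules at ωB97M-V/def2-TZVP//B3LYP-D3(BJ)/def2-SVP in the gas phase of the endo methyl-bearing carbon at oxygen path lies 1.2 kcal/mol above that of the exo methyl-bearing carbon at oxygen path. Now go across the fork, keeping to the exo form: the barrier in electronic energy above the separated molecules at ωB97M-V/def2-TZVP//B3LYP-D3(BJ)/def2-SVP in the gas phase of the exo methyl-bearing carbon at oxygen path lies 3.4 kcal/mol below that of the exo methyl-bearing carbon at carbon path. Over all four paths, the calculation comes to a range of 4.9 kcal/mol between the lowest and the highest value of the barrier in electronic energy above the separated molecules at ωB97M-V/def2-TZVP//B3LYP-D3(BJ)/def2-SVP in the gas phase in the series.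

What sets the transition states apart in shape? Ask how evenly the two new bonds grow. In rising order of the synchronicity at the transition state: the endo methyl-bearing carbon at carbon path, 0.84, and the exo methyl-bearing carbon at carbon path, 0.86, about the same; the endo methyl-bearing carbon at oxygen path, 0.98, and the exo methyl-bearing carbon at oxygen path, 0.98, about the same. For the oxygen pair you can say it in bonds: at the transition state of the exo methyl-bearing carbon at oxygen path, C2-C6 and O7-C1 are about equally far along, and C2-C6 and O7-C1 are about equally far along at the transition state of the endo methyl-bearing carbon at oxygen path.

Now the reaction energies. In rising order of the reaction energy in electronic energy between the separate, relaxed molecules of the two sides at ωB97M-V/def2-TZVP//B3LYP-D3(BJ)/def2-SVP in the gas phase: the exo methyl-bearing carbon at oxygen path, -42.0 kcal/mol; the endo methyl-bearing carbon at oxygen path, -40.7 kcal/mol; the endo methyl-bearing carbon at carbon path, -38.4 kcal/mol, and the exo methyl-bearing carbon at carbon path, -38.4 kcal/mol, about the same.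

Does the reaction energy go along with the barrier here?

Among the four paths, in every pair that differs in both, the lower barrier in electronic energy above the separated molecules at ωB97M-V/def2-TZVP//B3LYP-D3(BJ)/def2-SVP in the gas phase goes with the lower reaction energy between the separate, relaxed molecules of the two sides; in one further pair the barrier differs though the reaction energy does not.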